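`N[CH:7]=[N+:3]=[CH:8][NH:5][O-:4]`

A: Start with the bonds. One bond has to be made, C7-O4, and by the drawing none has to be broken. The open chain is `N[CH:7]=[N+:3]=[CH:8][NH:5][O-:4]` and the ring is `N[CH:7]1[O:4][NH:5][CH:8]=[N:3]1`.

B: Let me read the chain. O4 carries the formal negative charge and is bonded to N5. N5 is bonded to C8, C8 to N3, N3 to C7. N3 carries the formal positive charge and is drawn with a double bond to each carbon neighbour. C7 also bears the amino group.

A: Right, so O4 and C7 are the two ends of a chain of five atoms, and joining them closes a five-membered ring. In the product both formal charges are gone.

B: What of the double bonds?

A: By the drawing, C7-N3 drops to a single bond. C7 ends up with four single bonds: to O4, to N3, to the amino nitrogen and to its hydrogen. The double bond between C8 and N3 is drawn on both sides of the arrow, and N5 stays singly bonded to C8 in both drawings.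

B: Then my questions. Where on the path does the transition state lie? Does the bonding change in one go or in separate phases? How high is the barrier? And how long is C7-O4 at points on either side of the top?

A: Two conventions, so that the numbers can be read. On bonding, the bond orders are of Wiberg's kind, in the IAO basis. On energies, energies are given in electronic energy at B3LYP-D3(BJ)/def2-SVP in the gas phase, unless something else is named, and a barrier is counted from the minimum at the reactant end of the path.

B: Fine. Take a point on the reactant side and look at the distance between the two chain ends.

A: In the calculation, at 25% of the stretch of the path in which the bonds change the electronic energy at B3LYP-D3(BJ)/def2-SVP in the gas phase is 18.7 kcal/mol above the minimum at the reactant end of the path, with C7-O4 at 2.32 Å (bond order 0.18).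

B: Now the saddle point itself. What is its shape, and where does it stand?

A: The reacting atoms form a ring of five atoms there, the same five we counted in the chain. As for its place, the transition state lies at 38% of the stretch of the path in which the bonds change.

B: And how does the calculation grade that position?

A: Judged by how far the bond changes have come, the transition state is early.

B: The height, then.

A: The path's own top corresponds to a 19.7 kcal/mol barrier in electronic energy above the minimum at the reactant end of the path at B3LYP-D3(BJ)/def2-SVP in the gas phase. A single-point energy on the same geometries yields a 16.3 kcal/mol barrier in electronic energy above the minimum at the reactant end of the path at ωB97M-V/def2-TZVP//B3LYP-D3(BJ)/def2-SVP in the gas phase.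

B: My question on the phases is still open. Several bond orders shift besides the new bond.

A: Along the path the bonds change in one stage.

B: And the new bond's own midpoint?

A: For that bond, C7-O4 is half changed at 62% of the stretch of the path in which the bonds change.

B: Then go to the product end of the stretch. What I want to see there is the same pair of atoms, O4 and C7, and the energy that goes with them.

A: Close to the end, at 98% of the stretch of the path in which the bonds change the electronic energy at B3LYP-D3(BJ)/def2-SVP in the gas phase is 7.3 kcal/mol above the minimum at the reactant end of the path, with C7-O4 at 1.54 Å (bond order 0.79).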